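`Cl[C:2]#[N+:6][N-:3]c1ccccc1.O=[N+]([O-])[CH:4]=[CH2:8]>>O=[N+]([O-])[C@H:4]1[C:2](Cl)=[N:6][N:3](c2ccccc2)[CH2:8]1`

`Cl[C:2]#[N+:6][N-:3]c1ccccc1.C[CH:4]=[CH2:8]>>C[C@H:4]1[C:2](Cl)=[N:6][N:3](c2ccccc2)[CH2:8]1`

One class holds both reactions shown: taken from left to right as drawn, either one is a 1,3-dipolar cycloaddition of a nitrile imine to an alkene.

Same in both members: the left-hand side has the nitrile imine `Cl[C:2]#[N+:6][N-:3]c1ccccc1`, a chain C2-N6-N3 with chlorine on C2, a phenyl ring on N3, a formal plus charge on N6 and a formal minus charge on N3. Its partner is an alkene with the double bond C4-C8, C8 being the methylene end: in the nitro member that is `O=[N+]([O-])[CH:4]=[CH2:8]`, in the methyl member `C[CH:4]=[CH2:8]`. The right-hand side is one molecule in each case, a five-membered ring running C2, N6, N3, C8, C4 and back to C2: `O=[N+]([O-])[C@H:4]1[C:2](Cl)=[N:6][N:3](c2ccccc2)[CH2:8]1` for the nitro member, `C[C@H:4]1[C:2](Cl)=[N:6][N:3](c2ccccc2)[CH2:8]1` for the methyl member.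

C2-C4 is a new bond, and N3-C8 is a new bond. No pair of bonded atoms comes apart. C4-C8 drops to a single bond. C2-N6, triple on the left, is drawn double on the right. The formal charges on N6 and N3 are gone.

The one group that differs is the one on C4: a nitro group in the nitro member, a methyl group in the methyl member. On the left it sits directly on C4, one of the two atoms of the alkene double bond. On the right it sits on that same atom, now a ring carbon bonded to C2 and C8. In both members, then, the changed group stands on an atom whose bonds change.

Lower means more negative or less positive, and a lower member is named only where the two differ by more than 1.0 kcal/mol; one definition serves both members: right-hand side less left-hand side, taken between the separate, relaxed molecules of the two sides; the four reaction energies are electronic energies, computed for the gas phase; reactants and products keep the structures optimised at B3LYP-D3(BJ)/def2-SVP, at whichever level their energy is computed.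

At B3LYP/def2-SVP, -61.7 kcal/mol is computed as the reaction energy of the nitro member, -63.9 kcal/mol as that of the methyl member: the methyl member is lower in reaction energy by 2.2 kcal/mol.

At B3LYP-D3(BJ)/def2-SVP the reaction energy of the nitro member is -69.2 kcal/mol and that of the methyl member -71.2 kcal/mol; the methyl member's reaction energy is the lower of the two, by 2.0 kcal/mol.

The difference, the methyl member's reaction energy less the nitro member's, is what a formal exchange would cost or give: the methyl member's reaction forwards together with the nitro member's backwards.

The nitro member's reaction energy shifts by -7.5 kcal/mol between B3LYP/def2-SVP and B3LYP-D3(BJ)/def2-SVP; the methyl member's shifts by -7.3 kcal/mol; the difference reads -2.2 kcal/mol at B3LYP/def2-SVP and -2.0 kcal/mol at B3LYP-D3(BJ)/def2-SVP and so changes by 0.2 kcal/mol.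

For 178 counted pairs from 213 reactions of the class, signs aside, the median is 7.6 kcal/mol for a reaction energy's shift and 0.6 kcal/mol for a difference's change, and 1.2 kcal/mol bounds the change in eight pairs out of ten; ranking is possible at B3LYP/def2-SVP for 124 pairs: at B3LYP-D3(BJ)/def2-SVP the ranking comes out the same in 110, opposite in 2, too close to call in 12; this pair is one of the pairs counted for the class.

If a further pair from the class is to be judged, estimate the difference at B3LYP-D3(BJ)/def2-SVP by the one at B3LYP/def2-SVP; eight times out of ten the two lie within 1.2 kcal/mol; of the 124 ranked pairs the ranking survives in 110; single reaction energies are shifted at least twice as much, 7.6 kcal/mol against 0.6 kcal/mol in the median; agreement between the two settings is counted; the accuracy of either level is a separate matter.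

For this pair the rule is off by 0.2 kcal/mol, a miss within the 1.2 kcal/mol that covers eight pairs in ten; and the methyl member keeps the lower reaction energy from B3LYP/def2-SVP to B3LYP-D3(BJ)/def2-SVP.

How often such an estimate holds was counted on some computed cases of the class; for further cases it may hold less often.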